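What could the forecaster see, and what could it not? The structures and the bonds that change lay before it, with no energy or distance from any calculation. The reaction as drawn is `Clc1c(Cl)c2c([c:3]([Cl:6])c1Cl)nnn2[C@H]1CCCO1.c1c[n-:5]cc1>>c1[n:5](-[c:3]2c(Cl)c(c(c3c2nnn3[C@H]2CCCO2)Cl)Cl)ccc1.[Cl-:6]`.

What happens here is an attack of an anion at an aromatic carbon that carries a halogen.

The drawing shows that C3 of the substrate carries Cl6 and that N5 is the charged nitrogen of the pyrrolide. C3-N5 forms and C3-Cl6 breaks. The drawing leaves open what has to be known: how high the barrier is, and how long each bond is at the saddle point.

The forecaster reasoned that the three other chlorines and the fused triazole could spread incoming negative charge. That should lower the barrier considerably. Against this, the pyrrolide should be only a moderate nucleophile, and it should have to squeeze past the neighbouring chlorine. It expected a good part of the attraction between the partners to be given up at the saddle point. The forecaster concluded with one figure for the barrier. The forecaster reasoned that a step with chloride as the better leaving group should reach its highest point while the new bond forms. It expected C3-N5 to stay clearly longer than a finished bond, and it expected C3-Cl6 to be only moderately stretched.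

Now the calculation.

The origin of the coordinates and energies is OrbMol v2, which is a neural network potential.

Barriers start from the complex of both partners, in gas-phase electronic energy.

How high, then, is the climb? The calculation arrives at a barrier of 16.4 kcal/mol. The blind forecast of 12.0 kcal/mol for the barrier lies 4.4 kcal/mol under the calculated value. Just one starting conformer and arrangement of the partners was followed.

For the step as a whole, the balance is a reaction energy that comes to -31.9 kcal/mol from the first minimum to the last, with the products together as one complex.

Next come the bonds. GFN2-xTB provided both the charges and the Wiberg bond orders.

What does a finished new bond measure? The yardstick is a C3-N5 distance of 1.41 Å at the end of the path. And between the two reacting atoms at the top of the climb? The optimised structure has a C3-N5 distance of 2.09 Å at the saddle point. The guess of 1.88 Å for C3-N5 is 0.21 Å shorter than the calculated value.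

How much bonding does that distance carry? The same structure has a C3-N5 bond order of 0.34.

Then the bond that breaks: how much of it remains, and how stretched is it? The answer on the first count is a C3-Cl6 bond order of 0.98. The two geometries compare as a C3-Cl6 distance of 1.72 Å in the path's first minimum against a C3-Cl6 distance of 1.74 Å in the transition structure. The forecast of 1.95 Å for C3-Cl6 is 0.21 Å longer than the calculated value. The potential approximates ωB97M-V with def2-TZVPD. To agree with DFT on similar steps, the energy of the saddle point was lowered by three tenths of a kcal/mol.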